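Note to self, reading off what sits on the reacting atoms in the drawing: `COC(OC)/C(C)=[C:3]1/[CH2:5][C:2](=O)[O:7]1>>COC(OC)C(C)=[C:3]=[O:7].O=[C:2]=[CH2:5]`. As drawn, from left to right, this step is a [2+2] cycloreversion of a 4-alkylidene beta-lactone to two ketenes. The reactant `COC(OC)/C(C)=[C:3]1/[CH2:5][C:2](=O)[O:7]1` holds one four-membered ring, a lactone that also carries an exocyclic carbon-carbon double bond. C3 is the ring's alkene carbon: its double bond runs out to a carbon bearing a methyl group and a dimethoxymethyl group. C5 is a plain methylene with two hydrogens. C2 is the carbonyl carbon of the lactone, and O7 is the ring oxygen. Two bonds break, C5-C3 and C2-O7, and they share no atom. On the product side, C3 and O7 end up in `COC(OC)C(C)=[C:3]=[O:7]`, a ketene with C3 as its central carbon and O7 as its oxygen; the methyl and dimethoxymethyl groups stand on its terminal carbon. C2 and C5 end up in `[CH2:5]=[C:2]=O`, the unsubstituted ketene, with C2 as its central carbon, the old carbonyl oxygen still on it, and C5 as its methylene end. Neither product has a bond between two atoms that were unbonded in the reactant. What is new on the right is double-bond character in the two ring bonds that stay: C5-C2 rises to a double bond, and O7-C3 rises to a double bond. The class is one in which one molecule becomes two; a reaction energy here is the product side's energy less the reactant side's, taken between the separate, relaxed molecules of the two sides; the level is B3LYP-D3(BJ)/def2-SVP in the gas phase, for geometries and harmonic frequencies too; each species counts as an ideal gas at 1 atm, 298.15 K. A correction of -17.1 kcal/mol leads from this step's reaction energy of 30.3 kcal/mol in electronic energy to 13.2 kcal/mol in free energy. One molecule ends as two, so vibration has turned into free motion: the entropy term alone comes to -13.6 kcal/mol; the remaining -3.5 kcal/mol of the correction comes from zero-point energy and thermal enthalpy. For the 8,144 computed steps of whatever class in which one molecule becomes two, the largest with 24 non-hydrogen atoms, the median of the corrections is -15.1 kcal/mol and four in five fall between -17.1 kcal/mol and -13.3 kcal/mol; for a similar step of a class not counted here: take 15.1 kcal/mol off its electronic reaction energy; margin 2.0 kcal/mol. The margin is too narrow for some kinds of splitting, though, which take off about 18 kcal/mol. Among 54 counted steps of this class the median correction is -17.2 kcal/mol; -17.7 kcal/mol to -16.9 kcal/mol holds four in five; this step lies inside that range. For a further step of the class: take 17.2 kcal/mol off its electronic reaction energy to obtain the one in free energy; margin 0.5 kcal/mol, that range's farthest reach from its median; it is the correction's spread that the margin measures: how accurate the reaction energy is at this level is another matter. On this step the coarser rule gives 15.2 kcal/mol against 13.2 kcal/mol computed: 2.0 kcal/mol apart, inside the coarser rule's margin of 2.0 kcal/mol. By the class's median, 30.3 kcal/mol less 17.2 kcal/mol, the estimate for this step is 13.1 kcal/mol: a gap of 0.1 kcal/mol to the computed 13.2 kcal/mol, inside the class's margin of 0.5 kcal/mol; of the two the class's rule lands nearer.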